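Let us put on the whiteboard what the forecaster could see, and what not. It had the two drawn structures, the list of bonds that change, the method and the medium. It had no length, no bond order and no energy from any calculation.

The reactant is `CN1C[CH:9]([OH:3])[CH2:1]1`, a ring of four atoms that holds a nitrogen, with a hydroxyl group on C9. The product is `CN(C[CH:9]=[O:3])[CH3:1]`, an open chain with an aldehyde group. Between the two drawings, C1-C9 breaks, O3-H3 breaks, and C1-H3 forms. C1 is a ring methylene group in the reactant and a methyl group on nitrogen in the product. The reacting atoms O3, H3, C1 and C9 form a ring of four atoms at the transition state.

Now the forecast. The forecaster reasoned that a hydrogen bridging so small a ring would have poor orbital alignment, and it reasoned that this would make the step costly. It thought that opening the small ring should give some energy back as the carbon-carbon bond stretches. The forecaster argued that the lone pair on nitrogen could support C1 as that bond lengthens. The forecaster judged that the geometric penalty would outweigh both helps, and it guessed its barrier on that footing. For the geometry, the forecaster expected the ring bond to be stretched a good deal, because it thought the hydrogen could reach C1 only once that carbon had pulled away from C9. The hydrogen was expected to sit roughly between oxygen and carbon. The forecaster concluded that the transition state would be central, with bond breaking advanced and that the hydrogen transfer would be only partly done.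

We turn to the calculation, geometry first. We begin from C1-C9 measuring 1.54 Å in the reactant as the data set optimised it and O3-H3 measuring 0.96 Å. The saddle point shows C1-C9 at 1.89 Å and O3-H3 at 1.33 Å and C1-H3 at 1.46 Å at the transition state. In the product the calculation gives C1-H3 measuring 1.09 Å in the product as the data set optimised it.

A word on terms: by bond order is meant the Wiberg bond order in the IAO basis, by charge the IAO charge, at B3LYP-D3(BJ)/def2-SVP on the data set's geometries. On how far each bond has come: C1-C9 has made 52% of its change in bond order at the transition state, and O3-H3 has made 72% of its change in bond order. For the new bond to hydrogen, C1-H3 has made 24% of its change in bond order. On the average, the three forming and breaking bonds have made 49% of their change in bond order on average. The carbonyl partner appears as C9-O3 with a bond order of 1.16. For the charges at the saddle point the calculation gives -0.30 e on C1 and 0.39 e on H3.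

Now we need energies, and a convention for them: what follows is electronic energy at ωB97X-D3/def2-TZVP in the gas phase wherever nothing else is named, with each barrier counted from the reactant as the data set optimised it. Bond orders, charges and any energy named at B3LYP-D3(BJ)/def2-SVP are ours, on the geometries of the data set of Grambow, Pattanaik and Green; the energies at ωB97X-D3/def2-TZVP are that set's own; it checked that the motion of the imaginary mode fits the bonds that change, and it reports no path followed down from the saddle point. The data set lists this step in the opposite direction: the side told here as the reactant is the one that it lists as the product, and the barrier told here is counted from the data set's own energies of the saddle point and of that side.

For the climb the calculation gives a barrier in electronic energy at ωB97X-D3/def2-TZVP in the gas phase (above the reactant as the data set optimised it) that comes to 79.3 kcal/mol. Between the two sides it gives a reaction energy in electronic energy at ωB97X-D3/def2-TZVP in the gas phase (between the two sides as the data set optimised them) that comes to -10.6 kcal/mol. For the way back it gives an 89.9 kcal/mol reverse barrier in electronic energy at ωB97X-D3/def2-TZVP in the gas phase (above the product as the data set optimised it).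

Then the verdicts, item by item. On the barrier: the blind forecast of 55.0 kcal/mol for the barrier in electronic energy at ωB97X-D3/def2-TZVP in the gas phase (above the reactant as the data set optimised it) lies 24.3 kcal/mol under the calculated value. On the ring bond: the blind forecast of 2.10 Å for C1-C9 at the transition state is 0.21 Å longer than the calculated value. On the bond to hydrogen: the forecast of 1.40 Å for C1-H3 is 0.06 Å shorter than the calculated value and counts as a hit. On the position of the saddle point: the blind forecast that the transition state would be central holds: the transition state is central.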